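`C/[CH:4]=[CH:5]/C.Fc1c(F)c(F)c([C:10](=[O:1])[O:6][OH:3])c(F)c1F>>C[C@@H:4]1[C@@H:5](C)[O:3]1.Fc1c(F)c(F)c([C:10]([OH:1])=[O:6])c(F)c1F`

`C/[CH:4]=[CH:5]/OC(F)(F)F.Fc1c(F)c(F)c([C:10](=[O:1])[O:6][OH:3])c(F)c1F>>C[C@@H:4]1[C@@H:5](OC(F)(F)F)[O:3]1.Fc1c(F)c(F)c([C:10]([OH:1])=[O:6])c(F)c1F`

One class holds both reactions shown: taken from left to right as drawn, either one is an epoxidation of an alkene by a peracid (the Prilezhaev reaction).

The single change between the two structures is the group on C5: a methyl group in the methyl member, and in the trifluoromethoxy member a trifluoromethoxy group, bonded to C5 through its oxygen atom. The left-hand side of each reaction holds two molecules. One is an alkene with the double bond C4-C5, carrying a methyl group on C4 and the varied group on C5. The other is the peracid, in which a benzene ring with five fluorine atoms bears C10; C10 carries the doubly bonded O1 and the chain of O6, O3 and H3. The right-hand side also holds two molecules. One is an epoxide, a three-membered ring with one oxygen atom in it. Its ring atoms are C4, C5 and O3. The other is a carboxylic acid on the same fluorinated ring, where O1 bears the former H3 and O6 is the doubly bonded oxygen. In both members, three bonds form: C4-O3, C5-O3 and H3-O1. Two break: O3-H3 and O3-O6. C4-C5 drops to a single bond, C10-O1 drops to a single bond, and O6-C10 rises to a double bond. The changed group therefore sits directly on an atom whose bonds change, on both sides: on the left on C5 of the double bond, on the right on C5 of the epoxide ring, which is bonded to O3.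

The same structures, those optimised in the gas phase, are used in both media; right-hand side less left-hand side, taken between the separate, relaxed molecules of the two sides: that is either member's reaction energy; two reaction energies within 1.0 kcal/mol of each other are too close to call; otherwise the more negative one is named as the lower; the level B3LYP-D3(BJ)/def2-SVP and electronic energy are common to the four reaction energies.

In the gas phase the methyl member shows a reaction energy of -51.8 kcal/mol, the trifluoromethoxy member one of -53.3 kcal/mol: the trifluoromethoxy member is lower in reaction energy by 1.5 kcal/mol.

For the reaction energy in a conductor-like polarizable continuum model of toluene the calculation returns -53.7 kcal/mol for the methyl member and -55.1 kcal/mol for the trifluoromethoxy member, so that the trifluoromethoxy member lies 1.4 kcal/mol lower.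

Subtracting the methyl member's reaction energy from the trifluoromethoxy member's gives the energy of a formal exchange: the trifluoromethoxy member's reaction forwards, the methyl member's backwards.

As the medium changes, the methyl member's reaction energy shifts by -1.9 kcal/mol, the trifluoromethoxy member's by -1.8 kcal/mol: the difference goes from -1.5 kcal/mol to -1.4 kcal/mol, a change of 0.1 kcal/mol.

For 570 pairs from 412 reactions of the class, signs aside, the median is 1.5 kcal/mol for a reaction energy's shift and 0.2 kcal/mol for a difference's change, and 0.5 kcal/mol bounds the change in eight pairs out of ten; ranking is possible in the gas phase for 314 pairs: in the conductor-like model of toluene the ranking comes out the same in 302, opposite in none, too close to call in 12; this pair is part of that count.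

Given a further pair from this class, no correction is applied: the difference in the gas phase is taken over in the conductor-like model of toluene, and eight times out of ten that misses by 0.5 kcal/mol or less; of the 314 ranked pairs the ranking survives in 302; for a single reaction energy the median shift is 1.5 kcal/mol, two times the difference's 0.2 kcal/mol or more; agreement between the two settings is counted; the accuracy of the continuum model is a separate matter.

This pair's own difference changes by 0.1 kcal/mol between the two settings, within the rule's 0.5 kcal/mol; the trifluoromethoxy member stays the lower member, in the gas phase and in the conductor-like model of toluene.

How often such an estimate holds was counted on some computed cases of the class; for further cases it may hold less often.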